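Start with what sits on the reacting carbons. In the diene `[CH2:3]=[CH:5]/[CH:7]=[CH:2]/OC` the methoxy group hangs on C2, one end of the four-carbon chain, and the other end, C3, is a plain methylene. In the partner `[CH2:6]=[CH:9]C=O` the aldehyde group is on C9, and C6 is the free methylene end. Two new bonds close a ring of six atoms: C3-C9 forms and C2-C6 forms. C5-C7 rises to a double bond, while C3-C5, C2-C7 and C6-C9 drop to single bonds. In the product `CO[C@H:2]1[CH:7]=[CH:5][CH2:3][C@@H:9](C=O)[CH2:6]1` the carbon with the methoxy group and the carbon with the aldehyde group are therefore not neighbours, since C6 lies between them. The path treated here is the endo one.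

The forecaster reasoned that this way of pairing the ends is the electronically mismatched one. It thought that the methoxy group should speed the addition relative to a plain diene, but that the mismatch would take back part of that help. The barrier was therefore expected to lie between a well-paired case and an unactivated one. For the reaction energy the forecaster argued that trading two pi bonds for two sigma bonds should release a lot of energy, and that the loss of conjugation in both partners would take something off.

A word on conventions comes next: what follows is electronic energy at ωB97M-V/def2-TZVP on geometries from B3LYP-D3(BJ)/def2-SVP in the gas phase wherever nothing else is named, with each barrier counted from the separated molecules. For the climb to the saddle point the calculation gives a barrier of 19.4 kcal/mol in electronic energy above the separated molecules at ωB97M-V/def2-TZVP//B3LYP-D3(BJ)/def2-SVP in the gas phase. On that number, the blind forecast of 17.0 kcal/mol for the barrier in electronic energy above the separated molecules at ωB97M-V/def2-TZVP//B3LYP-D3(BJ)/def2-SVP in the gas phase came out 2.4 kcal/mol too low. For the whole step the calculation gives a reaction energy of -41.3 kcal/mol in electronic energy between the separate, relaxed molecules of the two sides at ωB97M-V/def2-TZVP//B3LYP-D3(BJ)/def2-SVP in the gas phase, and the blind forecast of -38.0 kcal/mol for the reaction energy in electronic energy between the separate, relaxed molecules of the two sides at ωB97M-V/def2-TZVP//B3LYP-D3(BJ)/def2-SVP in the gas phase came out 3.3 kcal/mol too high.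

The barrier also depends on where the count starts. With the two molecules already sitting side by side, the calculation gives a barrier of 16.8 kcal/mol in electronic energy above the complex of the two partners at ωB97M-V/def2-TZVP//B3LYP-D3(BJ)/def2-SVP in the gas phase.

Then there is the level of theory, with the geometry left untouched: the same saddle point gives a barrier in electronic energy above the separated molecules in the gas phase of 12.8 kcal/mol at B3LYP-D3(BJ)/def2-SVP, 18.5 kcal/mol at M06-2X/def2-TZVP, 15.8 kcal/mol at ωB97M-V/def2-SVP and 19.4 kcal/mol at ωB97M-V/def2-TZVP. Set against the level of the geometry itself, going from B3LYP-D3(BJ)/def2-SVP to ωB97M-V/def2-SVP//B3LYP-D3(BJ)/def2-SVP, in electronic energy in the gas phase, raises the barrier, counted from the separated molecules, by 3.0 kcal/mol. Likewise, going from B3LYP-D3(BJ)/def2-SVP to M06-2X/def2-TZVP//B3LYP-D3(BJ)/def2-SVP, in electronic energy in the gas phase, raises the barrier, counted from the separated molecules, by 5.7 kcal/mol.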